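`C=C/[CH:1]=[N+:3](/C)[CH2-:5].CO[CH:6]=[CH2:4]>>C=C[C@@H:1]1[N:3](C)[CH2:5][C@@H:6](OC)[CH2:4]1`

`C/[N+:3]([CH2-:5])=[CH:1]/C.CO[CH:6]=[CH2:4]>>CO[C@@H:6]1[CH2:5][N:3](C)[C@@H:1](C)[CH2:4]1`

Taken from left to right as drawn, the one reaction is a 1,3-dipolar cycloaddition of an azomethine ylide to an alkene and so is the other.

The vinyl member carries a vinyl group on C1 where the methyl member carries a methyl group, and that is the one difference between the two drawings. On the left-hand side of each reaction stand two molecules. One is the azomethine ylide, a chain of C1, N3 and C5 with a double bond between C1 and N3, a positive formal charge on N3, a negative formal charge on the methylene end C5, and a methyl group on N3. The other is the alkene, with its double bond between C4 and C6 and a methoxy group on C6. On the right-hand side stands one molecule, a five-membered ring of N3, C5, C6, C4 and C1 that bears no formal charge. Two bonds are new in it: C1-C4 forms and C5-C6 forms. C1-N3 drops to a single bond, and C4-C6 drops to a single bond. C1 and C6 are stereocentres in the ring as drawn. The changed group sits directly on C1 on both sides: on the left on a carbon of the C1-N3 double bond, on the right on a ring carbon bonded to N3 and C4, and so on an atom whose bonds change.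

The reaction energies compared come from the single level B3LYP-D3(BJ)/def2-SVP, for the gas phase; the four numbers rest on the structures optimised at B3LYP-D3(BJ)/def2-SVP, on which the harmonic frequencies are computed at the same level; lower means more negative or less positive, and a lower member is named only where the two differ by more than 1.0 kcal/mol; a reaction energy is, for both members, the difference between the separate, relaxed molecules of the two sides, left-hand side subtracted from right-hand side; zero-point correction means adding, for each molecule, the energy that its harmonic vibrations keep at absolute zero. The vinyl member's reaction energy in electronic energy amounts to -56.3 kcal/mol, the methyl member's to -62.7 kcal/mol; the two differ by 6.4 kcal/mol, with the methyl member the lower. Taken in the zero-point-corrected energy, the reaction energy is -51.4 kcal/mol in the vinyl member's case and -57.2 kcal/mol in the methyl member's, so that the methyl member lies 5.8 kcal/mol lower. The methyl member's reaction energy less the vinyl member's equals the energy of an exchange on paper, in which the methyl member's reaction runs forwards and the vinyl member's backwards. The shifts from electronic energy to the zero-point-corrected energy are +4.9 kcal/mol (the vinyl member) and +5.5 kcal/mol (the methyl member): the difference goes from -6.4 kcal/mol to -5.8 kcal/mol, a change of 0.6 kcal/mol. The count for this class covers 381 pairs built from 354 reactions: the median shift of a reaction energy is 5.2 kcal/mol in size, the median change of a difference 0.3 kcal/mol; eight in ten differences change by 0.6 kcal/mol or less; ranking is possible in electronic energy for 298 pairs: in the zero-point-corrected energy the ranking comes out the same in 289, opposite in none, too close to call in 9; this pair was itself counted. For one more pair from the class, the difference in the zero-point-corrected energy can be put equal to the one in electronic energy, a rule that is off by 0.6 kcal/mol or less eight times out of ten; of the 298 ranked pairs the ranking survives in 289; single reaction energies are shifted at least twice as much, 5.2 kcal/mol against 0.3 kcal/mol in the median; the accuracy of the harmonic treatment is not what these counts test. This pair's own difference changes by 0.6 kcal/mol between the two settings, within the rule's 0.6 kcal/mol; the ranking is the same both times: the methyl member lies lower in electronic energy and in the zero-point-corrected energy.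

How often such an estimate holds was counted on some computed cases of the class; for further cases it may hold less often.

On the same geometries the more reliable ωB97M-V/def2-TZVP gives electronic reaction energies of -65.0 kcal/mol for the vinyl member and -68.1 kcal/mol for the methyl member.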